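Start with what you can read off the drawing, here the whole step with its labels: `FC(F)(F)/[CH:4]=[CH:2]/[CH2:7][Si:5](F)(F)F>>FC(F)(F)[C@@H:4]([CH:2]=[CH2:7])[Si:5](F)(F)F`. As drawn, from left to right, this step is a 1,3-silyl shift of an allylsilane.

What sits on the reacting atoms in the reactant? Si5 carries three fluorines, and its fourth bond runs to C7, so the silicon is a trifluorosilyl group on a methylene carbon. C7 holds two hydrogens and is joined to C2. C2 bears one hydrogen and stands in a double bond to C4, and that double bond is drawn trans. C4 bears one hydrogen and the trifluoromethyl group. You have a chain of three carbons, C7, C2 and C4, with the trifluorosilyl group on one end and the trifluoromethyl group on the other.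

How many molecules are involved? One stands on each side of the arrow, and the two are isomers. Which bonds must change between them? Look at where the silicon stands on the right: it is bonded to C4, at the other end of the chain. So Si5-C4 forms and Si5-C7 breaks. And what becomes of the double bond? C2-C4 drops to a single bond, and C7-C2 rises to a double bond.

Which parts stay as they are? The trifluoromethyl group stays on C4, the three fluorines stay on Si5, and each hydrogen stays on its carbon.

What is new in the product, then? C4 is now a stereocentre, drawn with one configuration and carrying four different groups, with the trifluorosilyl group beside the trifluoromethyl group, and C7 is now the methylene end of a terminal double bond.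

Counted from the reactant at its lowest located minimum; in this class one molecule passes through the saddle point; all at B3LYP-D3(BJ)/def2-SVP in the gas phase, the geometries and harmonic frequencies too. The energy that vibrations keep at absolute zero, the zero-point energy, differs between starting point and saddle point: that difference is added. This reaction's barrier: 46.5 kcal/mol in electronic energy, 45.8 kcal/mol with zero-point energy; the correction is -0.7 kcal/mol. 145 reactions of the class are counted: their median correction is -1.1 kcal/mol, and four of five run from -1.3 kcal/mol to -0.9 kcal/mol. Among these reactions a correction of -1.1 kcal/mol brought the electronic barrier to the one with zero-point energy, within a margin of 0.2 kcal/mol, in at least four cases in five. 46.5 kcal/mol less 1.1 kcal/mol leaves 45.4 kcal/mol; computed: 45.8 kcal/mol; the gap, 0.4 kcal/mol, lies outside the margin.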